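`Fc1cccc([C:2]2=[CH:6][C:3](=[O:10])[C:7](=[O:8])[O:9]2)c1`

Two bonds have to break, O9-C7 and C7-C3, and the arrow shows no new bond between atoms that were apart: `Fc1cccc([C:2]2=[CH:6][C:3](=[O:10])[C:7](=[O:8])[O:9]2)c1>>Fc1cccc([C:2]([CH:6]=[C:3]=[O:10])=[O:9])c1.[C-:7]#[O+:8]`. The step drawn here, read from left to right, is a loss of carbon monoxide from a furan-2,3-dione to an alpha-oxoketene.

Let us read the left side of the board. The reactant `[O:10]=[C:3]1[CH:6]=[C:2](c2cccc(F)c2)[O:9][C:7]1=[O:8]` has a five-membered ring that carries a fluorophenyl group. Going round that ring by labels, we pass C2, which bears the fluorophenyl group, then C6, which carries the only ring hydrogen, then C3 with its exocyclic oxygen O10, then C7 with its exocyclic oxygen O8, and back through O9 to C2.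

On the right side stand two species. C7 and O8 leave as carbon monoxide, `[C-:7]#[O+:8]`. What remains is the open chain `[O:10]=[C:3]=[CH:6][C:2](=[O:9])c1cccc(F)c1`, with C3 joined to O10 and to C6. In the drawing, C6-C2 drops to a single bond, C3-C6 rises to a double bond, O9-C2 rises to a double bond, and C7-O8 rises to a triple bond. The fluorophenyl group stays on C2 on both sides of the arrow. Both breaking bonds meet at C7. We keep our eyes on that atom.

Now we turn to the calculation, and two conventions go on the board. Barriers are counted from the minimum at the reactant end of the path; unless something else is named they are given in electronic energy, in the gas phase, at B3LYP-D3(BJ)/def2-SVP. Bond orders are Wiberg bond orders in the IAO basis and charges are IAO charges.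

We look at C7 and the two bonds that meet there: 2% into the stretch of the path in which the bonds change, the electronic energy at B3LYP-D3(BJ)/def2-SVP in the gas phase stands at 5.7 kcal/mol above the minimum at the reactant end of the path; O9-C7 is 1.48 Å long (bond order 0.87), C7-C3 is 1.62 Å long (0.84).

Do O9-C7 and C7-C3 change together or one after the other? Along the path O9-C7 changes before C7-C3. Along the path the bonds change in one stage. In terms of the stretch, O9-C7 is half changed at 26% of the stretch of the path in which the bonds change, and C7-C3 is half changed at 43% of that stretch.

Now the saddle point. Where does the transition state lie? The transition state lies at 49% of that stretch. There we return to C7 and its bonds to O9 and C3: 49% into the stretch of the path in which the bonds change, the electronic energy at B3LYP-D3(BJ)/def2-SVP in the gas phase stands at 28.1 kcal/mol above the minimum at the reactant end of the path; O9-C7 is 2.07 Å long (bond order 0.25), C7-C3 is 2.07 Å long (0.36). At 49% of that stretch the path is not yet at its end: the energy there lies 9.4 kcal/mol above the minimum at the product end of the path. The calculation gives a reaction energy in electronic energy between the minima at the two ends of the path at B3LYP-D3(BJ)/def2-SVP in the gas phase that comes to 18.7 kcal/mol.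

How high is the barrier for this step? We arrive at a barrier in electronic energy above the minimum at the reactant end of the path at B3LYP-D3(BJ)/def2-SVP in the gas phase that comes to 28.1 kcal/mol. Beside it stands a barrier in electronic energy above the minimum at the reactant end of the path at ωB97M-V/def2-TZVP//B3LYP-D3(BJ)/def2-SVP in the gas phase that comes to 27.7 kcal/mol.

Which of O9-C7 and C7-C3 has come further at the transition state? O9-C7 is further along than C7-C3 at the transition state. And how far have the two of them come by bond order? The two breaking bonds have made 67% of their change in bond order at the transition state, on average: by that measure (under 40% early, over 60% late) it is late; where it lies on the way, in per cent of the stretch, is another measure.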